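The bonds to be made in `C[C:5](=[CH2:8])[CH:1]=[O:6].C1C[CH:3]=[CH:4]O1>>C[C:5]1=[CH:1][O:6][C@H:4]2OCC[C@H:3]2[CH2:8]1` are C8-C3 and O6-C4. As drawn, from left to right, this step is a hetero-Diels-Alder reaction of a heterodiene with an alkene.

The heterodiene is `[CH2:8]=[C:5](C)[CH:1]=[O:6]`, and its four reacting atoms run in the chain O6, C1, C5, C8. O6 is the carbonyl oxygen of an aldehyde group, doubly bonded to C1, and C1 carries one hydrogen. C5 is joined to C1 by a single bond, bears a methyl group and is doubly bonded to C8, a methylene end. The alkene is `[CH:3]1=[CH:4]OCC1`, a five-membered ring of four carbons and one oxygen, with a double bond between C3 and C4. Each of these two carbons carries one hydrogen. C4 is bonded to the ring oxygen, and C3 to a ring methylene group; a second methylene group completes the ring.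

C8-C3 forms between the methylene end of the heterodiene and the alkene carbon that stands next to the ring methylene group. O6-C4 forms between the carbonyl oxygen and the alkene carbon that stands next to the ring oxygen. No bond breaks. C8-C5 drops to a single bond, as do C1-O6 and C3-C4, and C5-C1 rises to a double bond. The transition state is endo, and the reacting atoms form a ring of six atoms there.

The product, `C[C:5]1=[CH:1][O:6][C@H:4]2OCC[C@H:3]2[CH2:8]1`, has a new six-membered ring containing O6, fused to the five-membered ring along C3-C4. C4 now bears two oxygen atoms and one hydrogen, and C3 bears C8.

Gas phase, electronic energies, barriers from the separated molecules; the geometries come from B3LYP-D3(BJ)/def2-SVP. This step's barrier reads 21.2 kcal/mol at M06-2X/def2-TZVP and 21.5 kcal/mol at ωB97M-V/def2-TZVP, a move by +0.3 kcal/mol. That move has a median of +0.4 kcal/mol in its class (153 steps computed alike) and runs from 0.0 kcal/mol to +0.8 kcal/mol in eight of ten: this step lies inside that span. Between M06-2X/def2-TZVP and ωB97M-V/def2-TZVP the class's median move is small, +0.4 kcal/mol: on a next step of this class computed alike it is the allowance that counts: 0.4 kcal/mol around the barrier at M06-2X/def2-TZVP with the median added, as in eight of ten or more of these steps. Held against this step: the sum, 21.6 kcal/mol, lies 0.1 kcal/mol from the barrier at ωB97M-V/def2-TZVP, 21.5 kcal/mol: inside the allowance.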